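`CC(C)(C)O[C:2]1=[CH:4][C@H:3](C)[N:9]=[N:6][CH2:5]1>>CC(C)(C)O[C:2](/[CH:4]=[CH:3]\C)=[CH2:5].[N:6]#[N:9]`

`C[C@@H:3]1[CH:4]=[C:2](C(=O)C(F)(F)F)[CH2:5][N:6]=[N:9]1>>C/[CH:3]=[CH:4]\[C:2](C(=O)C(F)(F)F)=[CH2:5].[N:6]#[N:9]`

One class holds both reactions shown: taken from left to right as drawn, either one is a retro-Diels-Alder loss of dinitrogen from a 3,6-dihydropyridazine to a diene.

One change separates the two structures: the group on C2 is tert-butoxy in the tert-butoxy member, bonded through its oxygen, and trifluoroacetyl in the trifluoroacetyl member, bonded through its carbonyl carbon. Left-hand side of each: one molecule, a six-membered ring with two adjacent nitrogens. Right-hand side of each: two molecules, an open-chain diene carrying the group, plus dinitrogen.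

The bond changes are the same in both members. C3-N9 and C5-N6 break, which opens the ring and gives dinitrogen from N6 and N9. N6-N9 rises to a triple bond. C3-C4 rises to a double bond. C2-C5 rises to a double bond. C4-C2 drops to a single bond.

Now the group's place. On the left it sits on C2, a ring carbon that holds neither breaking bond, but whose bonds to C4 and C5 both change. C2 is next to C5, the carbon that loses its bond to N6. C3-N9 lies further off, with C4 between C2 and C3. On the right the group is on C2 as well, now the inner diene carbon beside the methylene end C5.

Neither the level nor the medium changes: each number is a reaction energy at B3LYP-D3(BJ)/def2-SVP in the gas phase; both reaction energies are defined alike: the difference between the separate, relaxed molecules of the two sides, with the left-hand side subtracted; the same structures, optimised at B3LYP-D3(BJ)/def2-SVP, are used for both kinds of energy, and the harmonic frequencies come from that level; two reaction energies within 1.0 kcal/mol of each other are too close to call; otherwise the more negative one is named as the lower; in the free energies the temperature is 298.15 K and each molecule is an ideal gas at 1 atm; both reactions split one molecule into two; the entropy gained with the new free motion enters only the free energy, with a minus sign.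

For the reaction energy in electronic energy the calculation returns -30.7 kcal/mol for the tert-butoxy member and -26.9 kcal/mol for the trifluoroacetyl member; the tert-butoxy member's reaction energy is the lower of the two, by 3.8 kcal/mol.

In free energy, -46.5 kcal/mol is computed as the reaction energy of the tert-butoxy member, -42.3 kcal/mol as that of the trifluoroacetyl member: the tert-butoxy member is lower in reaction energy by 4.2 kcal/mol.

The difference, the trifluoroacetyl member's reaction energy less the tert-butoxy member's, is what a formal exchange would cost or give: the trifluoroacetyl member's reaction forwards together with the tert-butoxy member's backwards.

As the kind of energy changes, the tert-butoxy member's reaction energy shifts by -15.8 kcal/mol, the trifluoroacetyl member's by -15.4 kcal/mol; that takes the difference from +3.8 kcal/mol to +4.2 kcal/mol: a change of 0.4 kcal/mol.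

For this class the count runs over 315 pairs, which draw on 253 reactions: signs aside, the median is 14.8 kcal/mol for a reaction energy's shift and 0.4 kcal/mol for a difference's change, and 0.8 kcal/mol bounds the change in eight pairs out of ten; of 240 pairs with a lower member in electronic energy, that member is still the lower in free energy in 216, the other one in none, and the call is too close in 24; this pair is part of that count.

Given a further pair from this class, the difference in electronic energy is kept as the estimate in free energy, with 0.8 kcal/mol either way covering eight cases out of ten; in 216 of the 240 ranked pairs the lower member stays the same; single reaction energies are shifted at least twice as much, 14.8 kcal/mol against 0.4 kcal/mol in the median; whether the harmonic treatment is right in itself, these counts do not say.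

This pair's own difference changes by 0.4 kcal/mol between the two settings, within the rule's 0.8 kcal/mol; in electronic energy as in free energy, the lower reaction energy belongs to the tert-butoxy member.

How often such an estimate holds was counted on some computed cases of the class; for further cases it may hold less often.

With the geometries unchanged, a better level, ωB97M-V/def2-TZVP, gives electronic reaction energies of -34.7 kcal/mol for the tert-butoxy member and -33.1 kcal/mol for the trifluoroacetyl member.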